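The reacting atoms lie in a ketone group and a carbonate monoester group, and a methylene carbon links the two: `C[C:7](C[O:2][C:8](=O)O)=[O:5]>>C[C@@:7]1([O:5][C:8](=O)O)C[O:2]1`. What changes in this step is this: two carbon-oxygen bonds form, a carbon-oxygen bond breaks and a carbon-oxygen double bond becomes a single bond; the class of this step holds steps that start from one molecule, taken from two public data sets and computed anew, that share one pattern of such changes with it. Membership goes by the changing bonds and by which of them share an atom, not by what else the molecule bears; the largest member has 10 non-hydrogen atoms. C7 is the ketone carbon: it bears a methyl group and the methylene carbon, and it is double-bonded to O5. The methylene carbon carries O2, the ester oxygen, which joins it to C8. C8 is the carbon of the carbonate group and bears, beside O2, a carbonyl oxygen and a hydroxyl group. The methylene carbon is the one atom between C7 and O2. In this step C8-O2 breaks and C8-O5 forms, which places the carbonate carbon on the former ketone oxygen. C7-O2 forms, and C7-O5 drops to a single bond. At the saddle point the reacting atoms C7, O2, C8 and O5 form a ring of four atoms. The product is an epoxide, and its three-membered ring of C7, O2 and the methylene carbon is new. C7 is now a stereocentre bearing O5 as a single-bonded oxygen, and O5 carries the carbonate group through C8. On geometries from B3LYP-D3(BJ)/def2-SVP throughout: electronic energies in the gas phase, with barriers from the minimum at the reactant end of the path. Between B3LYP/def2-SVP and B3LYP-D3(BJ)/def2-SVP this step's barrier moves by -0.4 kcal/mol: from 68.2 kcal/mol to 67.8 kcal/mol. Its class, 72 steps computed alike, has a median of -0.2 kcal/mol for that change, with eight of ten from -0.8 kcal/mol to +0.4 kcal/mol: this step lies inside that span. The class's median move is small, -0.2 kcal/mol, so it is the allowance that counts; what carries over to a next step computed alike is the barrier at B3LYP/def2-SVP plus the class's median, with an allowance of 0.6 kcal/mol, as an estimate of the barrier at B3LYP-D3(BJ)/def2-SVP: it held in eight of ten or more of these steps. This step's own barriers, 68.2 kcal/mol at B3LYP/def2-SVP and 67.8 kcal/mol at B3LYP-D3(BJ)/def2-SVP, differ by 0.4 kcal/mol; with the median added the sum reads 68.0 kcal/mol and misses by 0.2 kcal/mol: within the allowance. This step is one of the 72 steps counted.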